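`CO[C:3](=[CH2:5])[O:7][CH2:9][C:1]#[C:2]c1cccc(Cl)c1>>CO[C:3]([CH2:5][C:2](c1cccc(Cl)c1)=[C:1]=[CH2:9])=[O:7]`

`CO[C:3](=[CH2:5])[O:7][CH2:9][C:1]#[C:2]C1CCCC1>>CO[C:3]([CH2:5][C:2](C1CCCC1)=[C:1]=[CH2:9])=[O:7]`

The two reactions drawn here belong to one class: read from left to right, each is a propargyl Claisen-type [3,3]-sigmatropic rearrangement to an allene.

One group separates the two structures. The 3-chlorophenyl member has a 3-chlorophenyl group on C2, and the cyclopentyl member has a cyclopentyl group on that same carbon. The first group is a benzene ring with its chlorine meta to the point of attachment; the second is a saturated ring of five carbons. The rest of the two starting molecules is the same. C3 carries a methoxy group, O7, and a terminal methylene, C5, joined to it by a double bond. From O7 the chain runs through the methylene C9 to the alkyne carbon C1, which is triple-bonded to C2.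

In both members, a new bond C5-C2 forms and O7-C9 breaks. C3-O7 rises to a double bond, C5-C3 drops to a single bond, C9-C1 rises to a double bond, and C1-C2 drops from a triple to a double bond. The reacting atoms C5, C3, O7, C9, C1 and C2 form a ring of six atoms. The changed group sits directly on a reacting atom: C2 is where the new bond forms, and the group stays attached there.

Each product is a methyl ester, with C3 as its carbonyl carbon and O7 as its carbonyl oxygen. C5 is a methylene linking C3 to C2, and C2, C1 and C9 make up the allene, with C9 as its terminal methylene.

Both members' barriers are counted from the reactant at its lowest located minimum; no structure is optimised anew for either level: the geometries are those of B3LYP-D3(BJ)/def2-SVP; all barriers here are electronic energies in the gas phase; gaps of 1.0 kcal/mol or less are left uncalled.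

At B3LYP/def2-SVP one finds a barrier of 25.2 kcal/mol for the 3-chlorophenyl member and of 23.4 kcal/mol for the cyclopentyl member, a gap of 1.8 kcal/mol with the cyclopentyl member as the lower.

The 3-chlorophenyl member's barrier stands at 20.6 kcal/mol and the cyclopentyl member's at 22.0 kcal/mol at B3LYP-D3(BJ)/def2-SVP; the 3-chlorophenyl member's is the lower by 1.4 kcal/mol.

Between B3LYP/def2-SVP and B3LYP-D3(BJ)/def2-SVP the two barriers move by -4.6 kcal/mol (the 3-chlorophenyl member) and -1.4 kcal/mol (the cyclopentyl member); with its sign, as the cyclopentyl member's barrier less the 3-chlorophenyl member's, the gap reads -1.8 kcal/mol and then +1.4 kcal/mol: a move of 3.2 kcal/mol.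

Across 100 counted pairs of 73 reactions in this class, the sizes of the moves have these medians: 3.0 kcal/mol for a barrier, 0.7 kcal/mol for a gap; for eight of ten gaps the move is 1.1 kcal/mol or less; where the gap is called at B3LYP/def2-SVP, in 80 pairs, the order holds at B3LYP-D3(BJ)/def2-SVP in 66, turns in 3 and is too close to call in 11; the class's count takes in this pair too.

Where a further pair of the class comes in, the gap at B3LYP-D3(BJ)/def2-SVP is usually found within 1.1 kcal/mol of the gap at B3LYP/def2-SVP; the barriers themselves move at least twice as far: 3.0 kcal/mol in the median against 0.7 kcal/mol; what is counted is what the change of level does to a pair's gap, not the error of either level.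

The gap of this pair moves by 3.2 kcal/mol, which lies beyond the 1.1 kcal/mol that covers eight cases of ten; the cyclopentyl member has the lower barrier at B3LYP/def2-SVP and the 3-chlorophenyl member at B3LYP-D3(BJ)/def2-SVP: the order turns.

How often such an estimate holds was counted on some computed cases of the class; for further cases it may hold less often.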